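Which bonds have to be made and broken in `CC[CH:4](CC)[S:5][S@:1](C)=[O:6]>>CC[C:4](CC)=[S:5].C[S:1][OH:6]`, and what is each molecule on the two sides?

H4-O6 forms, while H4-C4 and S5-S1 break.

As drawn, from left to right, this step is a syn elimination of a thiosulfinate over five centres, giving a thiocarbonyl compound and a sulfenic acid.

The one reactant, `CC[CH:4](CC)[S:5][S@:1](C)=[O:6]`, is the thiosulfinate. C4 carries two ethyl groups, and H4 is the one hydrogen on that carbon. S5 links C4 to S1. S1 carries a methyl group and is drawn as a stereocentre, and O6, the one oxygen of the molecule, stands on it with a double bond.

The product side has two molecules, with S5 in one and S1 in the other. One of them, `CC[C:4](=[S:5])CC`, is the thiocarbonyl compound. C4-S5 rises to a double bond. The other, `C[S:1][OH:6]`, is the sulfenic acid, with its hydrogen H4 on oxygen. S1-O6 drops to a single bond, and S1 is drawn with no stereocentre on this side.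

Energies, geometries and harmonic frequencies alike come from B3LYP-D3(BJ)/def2-SVP, gas phase; in this class one molecule becomes two; each reaction energy is the difference between the separate, relaxed molecules of the two sides: what the product side has, less what the reactant side has; each species counts as an ideal gas at 1 atm, 298.15 K. In electronic energy the reaction energy is 13.0 kcal/mol, in free energy -2.2 kcal/mol: this step's correction comes to -15.2 kcal/mol. By itself the entropy term is -13.3 kcal/mol: each of the two products has translation and rotation of its own, where the one reactant had a single share; zero-point energy and thermal enthalpy make up the other -1.9 kcal/mol of the correction. Whatever the class, over 8,144 computed steps in which one molecule becomes two, the largest with 24 non-hydrogen atoms, the corrections centre on a median of -15.1 kcal/mol, with four in five between -17.1 kcal/mol and -13.3 kcal/mol; without a class to go by, the estimate is the electronic reaction energy less 15.1 kcal/mol, give or take 2.0 kcal/mol. The margin is too narrow for some kinds of splitting, though, which take off about 18 kcal/mol. -14.2 kcal/mol is the median correction of 83 counted steps of this one class; four in five of them lie from -15.4 kcal/mol to -13.5 kcal/mol; the step told here stands inside that range. To estimate the reaction energy in free energy of a further step of this class, take 14.2 kcal/mol off its electronic reaction energy and allow 1.2 kcal/mol, as far as that range reaches from the median; such a margin covers the correction alone and says nothing of how accurate either reaction energy is. On this step the coarser rule gives -2.1 kcal/mol against -2.2 kcal/mol computed: 0.1 kcal/mol apart, inside the coarser rule's margin of 2.0 kcal/mol. By the class's rule the estimate is 13.0 kcal/mol less 14.2 kcal/mol, or -1.2 kcal/mol: a gap of 1.0 kcal/mol to the computed -2.2 kcal/mol, inside that rule's margin of 1.2 kcal/mol; of the two the rule by the count of molecules lands nearer.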